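In `CC(C)[N+:1]([BH-:4](C)C)=[CH2:3]>>CC(C)[N:1]([B:4](C)C)[CH3:3]`, H4-C3 forms and B4-H4 breaks as the hydrogen H4 moves from boron B4 to carbon C3 within one molecule, and C3-N1 drops to a single bond. B4 and C3 are both bonded to N1, and H4 moves between these two neighbours of the same nitrogen. The reactant is a neutral molecule with two formal charges as drawn: positive on N1 and negative on B4. N1 has three neighbours: B4, C3 and the central carbon of an isopropyl group. C3 is a methylene end, joined to N1 by a double bond. B4 has four substituents: N1, H4 and two methyl groups. The product is a neutral aminoborane with no formal charges as drawn: C3 now bears the former H4 as the third hydrogen of a methyl group on N1, and B4 has three substituents, N1 and its two methyl groups. For this reaction's class there is a card (the numbers of one class's reactions, counted together), made from 37 reactions that we computed ourselves; as drawn, each is a hydride shift from boron to carbon in the Lewis adduct of a borane and an imine; they all start from the adduct of borane or dimethylborane and an imine of formaldehyde, and have their barrier counted from that adduct, not from the free reactants. At ωB97M-V/def2-TZVP//B3LYP-D3(BJ)/def2-SVP in the gas phase, all energies are electronic; a barrier counts from the minimum at the reactant end of the path. Half of the card's barriers lie under 25.5 kcal/mol, half over it; the middle eight tenths reach from 22.3 kcal/mol to 27.5 kcal/mol. With each member left out in turn, the median of the others misses its barrier by 1.9 kcal/mol on the mean and comes within two kcal/mol for 68% of them. For this reaction the estimate, the median of the other members, is 25.4 kcal/mol. This reaction's calculated barrier is 28.0 kcal/mol. Against the card's middle eight tenths this barrier lies over the span's upper end. The estimate came out 2.6 kcal/mol too low, a miss larger than the card's mean error of 1.9 kcal/mol. At the saddle point, for H4-C3 eight of ten of the card's reactions have 1.89 Å to 2.07 Å, the card estimates 1.96 Å, and the calculation gives 1.88 Å; for B4-H4 eight of ten of the card's reactions have 1.25 Å to 1.27 Å, the card estimates 1.26 Å, and the calculation gives 1.28 Å.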